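Today you get two drawings, and you read them atom by atom. Here is the one we take up at the start: `C[CH:11]=[C:9]=O.O[C:3](O)=[O:5]>>C[CH:11]1[C:9](=O)[O:5][C:3]1(O)O`. Call it the first reaction. Two molecules stand on its left side, `C[CH:11]=[C:9]=O` and `O[C:3](O)=[O:5]`. In the ketene, C11 is the end carbon that bears a methyl group and one hydrogen, and it is joined by a double bond to C9. C9 is the middle carbon of the cumulated unit: one double bond runs to C11 and another to an unlabelled oxygen. The partner is carbonic acid. Its carbon is C3, which carries two hydroxyl groups, and O5 is the oxygen joined to C3 by a double bond.

Now the other drawing: `N[O:7][C:2](N)(O)[CH:6]=[C:8]=[NH:4]>>[H]/[N:4]=[C:8]([O:7]N)\[CH:6]=[C:2](/N)O`. Call it the second reaction. One molecule goes in, `N[O:7][C:2](N)(O)[CH:6]=[C:8]=[NH:4]`. C2 is a carbon with four single bonds: to an amino group, to a hydroxyl group, to O7 and to C6. O7 is an oxygen that stands between C2 and an amino nitrogen of its own. C6 bears one hydrogen and is joined by a double bond to C8. C8 is the middle carbon of a cumulated unit, and its other double bond goes to N4, a nitrogen that bears one hydrogen.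

What changes in the first reaction? Two bonds form. C11-C3 forms, a carbon-carbon bond that joins the ketene to the acid. C9-O5 forms, and it ties the acid's oxygen to the ketene's middle carbon. No bond breaks outright. C11-C9 drops to a single bond, and C3-O5 drops to a single bond too. The product `C[CH:11]1[C:9](=O)[O:5][C:3]1(O)O` is one molecule. It holds a ring of four atoms that neither starting molecule had. Going round it you meet C11, C9, O5 and C3. C9 keeps its unlabelled oxygen on a double bond, C3 keeps both hydroxyl groups, and C11 keeps its methyl group and its hydrogen.

Turn to the second reaction. One bond forms and one breaks. C8-O7 forms and C2-O7 breaks: the oxygen, with its amino group still attached, leaves C2 and ends on C8. C8-C6 drops to a single bond. C2-C6 rises to a double bond. The double bond from C8 to N4 is drawn on both sides of the arrow. The product `[H]/[N:4]=[C:8]([O:7]N)\[CH:6]=[C:2](/N)O` is still one molecule, and it is an open chain. In it C2 has three neighbours, the amino group, the hydroxyl group and C6, while C8 has N4, O7 and C6 around it.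

Where are the two alike, read off the drawings? Each has a cumulated unit whose middle carbon receives a new bond to an oxygen, and in each the carbon-carbon double bond of the unit ends as a single bond. At each saddle point the changing bonds close a ring of four atoms; in the second reaction four of the five labelled atoms form it, and one changing bond lies outside it. Now the differences. The cumulated unit ends in oxygen in the first reaction and in nitrogen in the second. The first reaction makes a carbon-carbon bond and a ring that stays in the product; the second reaction makes no carbon-carbon bond, moves a group along a chain and leaves no ring. The first reaction breaks nothing, and the second gives up one bond for the one it makes. Nitrogen appears in the second reaction alone.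

Count the molecules on the left of each arrow: the first reaction starts from two molecules, the second reaction from one; in neither is a hydrogen among the atoms whose bonds form or break. The first reaction's barriers are counted from the separated molecules, the second's from the minimum at the reactant end of the path; all stand at ωB97M-V/def2-TZVP on geometries from B3LYP-D3(BJ)/def2-SVP in the gas phase. Temperature 298.15 K; zero-point and thermal terms from a frequency calculation at B3LYP-D3(BJ)/def2-SVP. From electronic energy to free energy, the first reaction's barrier in kcal/mol reads 33.4 (electronic energy), 34.2 (zero-point energy added), 33.5 (enthalpy), 46.3 (free energy, harmonic, 1 atm), 44.6 (free energy, low modes after Grimme, 1 M). The second reaction's barrier in kcal/mol: electronic energy 33.3; with zero-point energy 32.3; enthalpy 31.9; free energy (harmonic, 1 atm) 33.0; free energy (low modes after Grimme, 1 M) 32.7. From 1 atm to 1 M: the first reaction's free-energy barrier, in which two molecules become one saddle point, falls by 1.9 kcal/mol at 298.15 K (RT ln 24.46); the second reaction's, in which one species goes in, stays as it is. What is left of the last step once the standard state is set aside, about +0.1 in the first reaction and about -0.3 kcal/mol in the second, is the low modes' treatment after Grimme.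

With ketene plus acid on one hand and the migrating oxygen on the other, in electronic energy the two barriers lie within 1.0 kcal/mol of each other; in free energy (low modes after Grimme, 1 M) the first reaction's is the higher by 11.9 kcal/mol. For two molecules against one, going from enthalpy to free energy (harmonic, 1 atm) moves the first reaction's barrier by +12.8 and the second reaction's by +1.1 kcal/mol: the first reaction's step is the higher by 11.7 kcal/mol. Ketene and acid are two molecules on the left and one structure at the saddle point, where C11-C3 and C9-O5 form. The first reaction: translation +10.8, rotation +5.2, vibrations -3.2 kcal/mol: together the step of +12.8 kcal/mol from enthalpy to free energy (harmonic, 1 atm). The chain with its O7 is one molecule on the left and still one structure at its saddle point, where C8-O7 forms and C2-O7 breaks. The second reaction: translation 0.0, rotation +0.1, vibrations +1.0 kcal/mol: together the step of +1.1 kcal/mol from enthalpy to free energy (harmonic, 1 atm). Side by side in the calculation, translation and rotation, the motion of whole molecules, move the first reaction's barrier by +16.0 and the second reaction's by +0.1 kcal/mol: in the first reaction the vibrations give back a part of what the lost motion costs. Looking over other pairs, the step from enthalpy to free energy is the higher for the reaction from two molecules, as in 100 of 100 pairs of this kind. Where two molecules must meet, the saddle point has less freedom of motion than the separate molecules; the entropy lost, times the temperature, adds to the free-energy barrier. Place the ketene and the acid beside their relatives: among the 346 reactions from two molecules, with no hydrogen among the atoms whose bonds form or break, whose changing bonds close a ring of four, the step from enthalpy to free energy (harmonic, 1 atm) has a median of +13.6 and its first and last tenth at +12.3 and +14.9 kcal/mol: the first reaction's, +12.8 kcal/mol, lies between these two tenths. And for the chain that passes its oxygen along, +1.1 kcal/mol is the second reaction's step from enthalpy to free energy (harmonic, 1 atm); the 2,894 reactions from one molecule, with no hydrogen among the atoms whose bonds form or break, whose changing bonds close a ring of four, have a median of +0.8, with the first tenth at -0.8 and the last at +1.9 kcal/mol: it lies between the two tenths.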